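`COC(=O)[c:3]1c(=O)o[cH:7][cH:8][cH:1]1.C[C:4](Br)=[CH2:6]`

Two bonds have to be made, C3-C6 and C7-C4, and none has to be broken outright, in the reaction `COC(=O)[c:3]1c(=O)o[cH:7][cH:8][cH:1]1.C[C:4](Br)=[CH2:6]>>COC(=O)[C@@:3]12C(=O)O[C@@H:7]([CH:8]=[CH:1]1)[C@:4](C)(Br)[CH2:6]2`. The step drawn here, read from left to right, is a Diels-Alder reaction of a 2-pyrone with an alkene. The pyrone `COC(=O)[c:3]1[cH:1][cH:8][cH:7]oc1=O` is a six-membered unsaturated lactone ring of five carbons and one oxygen, with a methyl ester group on the ring carbon next to the lactone carbonyl. In it, C3 carries that ester group and is bonded to the lactone carbonyl carbon and to C1, while C7 carries one hydrogen and is bonded to the ring oxygen and to C8. The alkene `[CH2:6]=[C:4](C)Br` has C4 bearing a methyl group and a bromine, double-bonded to C6, a methylene end. C6-C4 drops to a single bond. In the ring, C3-C1 and C8-C7 each drop to a single bond, and C1-C8 rises to a double bond. The product `COC(=O)[C@:3]12[CH:1]=[CH:8][C@H:7](OC1=O)[C@:4](C)(Br)[CH2:6]2` is a bicyclic lactone with bridgehead atoms C3 and C7, linked by three bridges of two atoms each: the lactone carbonyl carbon with the ring oxygen, C1 with C8, and C6 with C4. C3 now has four carbon neighbours, and C4 has bromine, the methyl carbon, C6 and C7 around it, with no hydrogen. The product as drawn has a defined configuration at C3, C7 and C4. The geometries come from B3LYP-D3(BJ)/def2-SVP and stay the same at both levels; all energies are electronic energies in the gas phase; reaction energies are differences between the separate, relaxed molecules of the two sides. This step's reaction energy reads -24.6 kcal/mol at B3LYP-D3(BJ)/def2-SVP and -17.6 kcal/mol at B3LYP-D3(BJ)/def2-TZVP, a shift of +7.0 kcal/mol. Over 317 counted steps of this class, the median shift is +7.0 kcal/mol, with eight of ten between +6.2 kcal/mol and +8.4 kcal/mol; this step is among those counted and lies inside that span. Given a further step of the class, the class's rule gives its reaction energy at B3LYP-D3(BJ)/def2-TZVP as the one at B3LYP-D3(BJ)/def2-SVP plus 7.0 kcal/mol, allowing 1.4 kcal/mol, that span's farthest reach from its median; the margin tells how well the one level can stand in for the other in this class, not how accurate either is. On this step -24.6 kcal/mol plus 7.0 kcal/mol gives -17.6 kcal/mol, which is the value computed at B3LYP-D3(BJ)/def2-TZVP to the tenth. On the same geometries the more reliable ωB97M-V/def2-TZVP gives this step a reaction energy of -30.1 kcal/mol.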